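`CC(=O)/[CH:9]=[N+:3](/C)[O-:6].C/[CH:5]=[CH:7]/CC#N`

Colleagues, let us begin with the ring of five atoms in which the bonds change: C9, N3, O6, C5 and C7. On the board we have `CC(=O)/[CH:9]=[N+:3](/C)[O-:6].C/[CH:5]=[CH:7]/CC#N>>CC(=O)[C@H:9]1[N:3](C)[O:6][C@H:5](C)[C@H:7]1CC#N`. As drawn, from left to right, this step is a 1,3-dipolar cycloaddition of a nitrone to an alkene.

Let us read the drawing slowly. In the left-hand molecule, C9 carries the non-reacting carbonyl group and is double-bonded to N3. N3 bears a methyl group and the formal positive charge, and O6 bears the formal negative charge. In the partner, C5 carries a methyl group, C7 carries a cyanomethyl group, and the two are joined by a double bond.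

Two bonds form, C9-C7 and O6-C5. C9-N3 drops to a single bond, and C7-C5 drops to a single bond. The transition state we are discussing is endo, and s-trans at the carbonyl group on C9.

Now we come to our real question. How many numbers can this one saddle point carry under the name of barrier, and what separates them? We need a convention, so we agree on the setting, unless another is named: electronic energy, ωB97M-V/def2-TZVP//B3LYP-D3(BJ)/def2-SVP, the gas phase, with a barrier measured from the separated molecules. For this endo saddle point, the calculation gives a barrier of 15.8 kcal/mol at ωB97M-V/def2-TZVP//B3LYP-D3(BJ)/def2-SVP in the gas phase, in electronic energy, above the separated molecules.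

Next we leave the structures untouched and let other levels put an energy on them. The barrier in electronic energy above the separated molecules in the gas phase, always with the saddle point and the minima on both sides as optimised at B3LYP-D3(BJ)/def2-SVP, comes to 10.6 kcal/mol at B3LYP-D3(BJ)/def2-SVP, 10.0 kcal/mol at PBE0-D3(BJ)/def2-SVP, 18.1 kcal/mol at ωB97X-D/def2-TZVP and 15.8 kcal/mol at ωB97M-V/def2-TZVP.

What do we see when we hold each alternative against the level that produced the geometries? We can take one comparison at a time. With B3LYP-D3(BJ)/def2-SVP as the reference, PBE0-D3(BJ)/def2-SVP//B3LYP-D3(BJ)/def2-SVP moves the barrier, counted from the separated molecules, by no more than 0.6 kcal/mol, in electronic energy in the gas phase: the two values count as about the same. And the second comparison? With B3LYP-D3(BJ)/def2-SVP as the reference, ωB97X-D/def2-TZVP//B3LYP-D3(BJ)/def2-SVP gives a barrier, counted from the separated molecules, that is 7.5 kcal/mol higher, in electronic energy in the gas phase.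

Where does the step lead? The product is `CC(=O)[C@@H]1[C@H](CC#N)[C@@H](C)ON1C`, with a five-membered ring of three carbons, one nitrogen and one oxygen. The step has a reaction energy of -19.4 kcal/mol at B3LYP-D3(BJ)/def2-SVP in the gas phase, in electronic energy, between the minima at the two ends of the path. It also has a reaction energy of -26.8 kcal/mol at ωB97M-V/def2-TZVP//B3LYP-D3(BJ)/def2-SVP in the gas phase, in electronic energy, between the minima at the two ends of the path.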